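`Fc1c(F)c(F)c([C:5]#[CH:2])c(F)c1F.C[S:3][OH:7]`

Two small molecules stand on the left of this step. In the first, a carbon-carbon triple bond ends in a terminal alkyne: C5 bears a six-membered aromatic ring carrying five fluorine atoms, and C2 at the far end carries its own hydrogen. In the second, the sulfur S3 bears a methyl group and a hydroxyl group, whose oxygen O7 holds the hydrogen H7. The reaction as drawn is `Fc1c(F)c(F)c([C:5]#[CH:2])c(F)c1F.C[S:3][OH:7]>>C[S@:3]([C:5](c1c(F)c(F)c(F)c(F)c1F)=[CH2:2])=[O:7]`.

The drawing says which atoms must find new partners. The new bond C5-S3 forms at the ring-bearing carbon, and the new bond C2-H7 forms at the terminal carbon, which then carries two hydrogens. O7-H7 breaks. C2-C5, drawn triple on the left, is drawn double on the right. O7 stays on S3, with S3-O7 going from single to double, and the sulfur of the product carries the methyl group, O7 and C5.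

The step drawn here, read from left to right, is a syn addition of a sulfenic acid to an alkyne over five centres, giving the vinyl sulfoxide.

The saddle point and the minima on both sides were optimised at B3LYP-D3(BJ)/def2-SVP, and every other level discussed here is a single point on those structures. Two questions are open. How high is the barrier to this reorganisation, and how far does that number differ from one level to another?

For what follows, energies are given in electronic energy at B3LYP-D3(BJ)/def2-SVP in the gas phase, unless something else is named, and a barrier is counted from the separated molecules. For the climb to the saddle point, the calculation finds a barrier of 5.7 kcal/mol above the separated molecules, in electronic energy at B3LYP-D3(BJ)/def2-SVP in the gas phase. The step as a whole comes with a reaction energy of -26.1 kcal/mol between the separate, relaxed molecules of the two sides, in electronic energy at B3LYP-D3(BJ)/def2-SVP in the gas phase.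

Start with the functional of the optimisation, stripped of its dispersion term and placed on another basis set. There the step has a barrier of 13.2 kcal/mol above the separated molecules, in electronic energy at B3LYP/6-31G(d)//B3LYP-D3(BJ)/def2-SVP in the gas phase. The two ends of the step are separated by a reaction energy of -23.0 kcal/mol between the separate, relaxed molecules of the two sides, in electronic energy at B3LYP/6-31G(d)//B3LYP-D3(BJ)/def2-SVP in the gas phase. In electronic energy in the gas phase, the change from B3LYP-D3(BJ)/def2-SVP to B3LYP/6-31G(d)//B3LYP-D3(BJ)/def2-SVP raises the barrier, counted from the separated molecules, by 7.5 kcal/mol.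

The basis set now stays, and a second functional takes over. This single point gives a barrier of 12.8 kcal/mol above the separated molecules, in electronic energy at M06-2X/6-31G(d)//B3LYP-D3(BJ)/def2-SVP in the gas phase. For the step as a whole it has a reaction energy of -26.0 kcal/mol between the separate, relaxed molecules of the two sides, in electronic energy at M06-2X/6-31G(d)//B3LYP-D3(BJ)/def2-SVP in the gas phase. In electronic energy in the gas phase, the change from B3LYP-D3(BJ)/def2-SVP to M06-2X/6-31G(d)//B3LYP-D3(BJ)/def2-SVP raises the barrier, counted from the separated molecules, by 7.1 kcal/mol.

A third functional returns to the basis set of the optimisation and carries the same dispersion correction. With it the step shows a barrier of 3.6 kcal/mol above the separated molecules, in electronic energy at PBE0-D3(BJ)/def2-SVP//B3LYP-D3(BJ)/def2-SVP in the gas phase. Its two ends lie apart by a reaction energy of -30.5 kcal/mol between the separate, relaxed molecules of the two sides, in electronic energy at PBE0-D3(BJ)/def2-SVP//B3LYP-D3(BJ)/def2-SVP in the gas phase. In electronic energy in the gas phase, the change from B3LYP-D3(BJ)/def2-SVP to PBE0-D3(BJ)/def2-SVP//B3LYP-D3(BJ)/def2-SVP lowers the barrier, counted from the separated molecules, by 2.1 kcal/mol.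

The series closes with a fourth functional on a basis set of its own, which adds diffuse functions. The saddle point then stands at a barrier of 14.9 kcal/mol above the separated molecules, in electronic energy at ωB97X-D/6-311+G(d,p)//B3LYP-D3(BJ)/def2-SVP in the gas phase. The step as a whole has a reaction energy of -24.0 kcal/mol between the separate, relaxed molecules of the two sides, in electronic energy at ωB97X-D/6-311+G(d,p)//B3LYP-D3(BJ)/def2-SVP in the gas phase. In electronic energy in the gas phase, the change from B3LYP-D3(BJ)/def2-SVP to ωB97X-D/6-311+G(d,p)//B3LYP-D3(BJ)/def2-SVP raises the barrier, counted from the separated molecules, by 9.2 kcal/mol. Outside that comparison, ωB97M-V/def2-TZVP, which benchmarks usually find more accurate, gives this step a barrier of 12.6 kcal/mol and a reaction energy of -31.2 kcal/mol on the same geometries.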